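Student: When someone quotes the barrier of this cycloaddition, which number do they mean?

Tutor: Start with the structures. The diene `[CH2:3]=[CH:2]/[CH:5]=[CH:1]/OC` carries a methoxy group on C1, and its other end, C3, is a plain methylene. In `[CH2:7]=[C:4](Br)C=O`, C4 bears both a bromine and an aldehyde group, while C7 is a methylene end. In the product `CO[C@@H:1]1[CH:5]=[CH:2][CH2:3][CH2:7][C@@:4]1(Br)C=O`, C3-C7 forms and C1-C4 forms, C2-C5 rises to a double bond, C2-C3, C1-C5 and C4-C7 drop to single bonds, and the reacting atoms form a ring of six atoms at the exo transition state, where the aldehyde's carbonyl group is s-cis to the reacting C4-C7 double bond.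

The forecaster reasoned that the methoxy group pushes electron density into the diene. It reasoned that the aldehyde pulls density out of the other partner, and that this pairing should keep the barrier low. The exo, s-cis arrangement was expected to cost something on top. For the reaction energy, the forecaster argued that trading two pi bonds for two sigma bonds should release much energy. It thought that bromine and aldehyde on one carbon next to C1 would take some of that back.

Now a convention is needed: energies are given in electronic energy at ωB97M-V/def2-TZVP//B3LYP-D3(BJ)/def2-SVP in the gas phase, unless something else is named, and a barrier is counted from the separated molecules. On that footing the saddle point has a barrier in electronic energy above the separated molecules at ωB97M-V/def2-TZVP//B3LYP-D3(BJ)/def2-SVP in the gas phase that comes to 13.8 kcal/mol. The blind forecast of 14.0 kcal/mol for the barrier in electronic energy above the separated molecules at ωB97M-V/def2-TZVP//B3LYP-D3(BJ)/def2-SVP in the gas phase lies 0.2 kcal/mol over the calculated value and counts as a hit. Regarding the energy of the whole step, the blind forecast of -38.0 kcal/mol for the reaction energy in electronic energy between the separate, relaxed molecules of the two sides at ωB97M-V/def2-TZVP//B3LYP-D3(BJ)/def2-SVP in the gas phase lies 4.3 kcal/mol over the calculated value.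

The same saddle point can be quoted in other kinds of energy. With vibrations in their ground state included, going from electronic energy to electronic energy with zero-point energy at B3LYP-D3(BJ)/def2-SVP in the gas phase raises the barrier, counted from the separated molecules, by 1.9 kcal/mol. The enthalpy of activation is the difference in enthalpy, meaning electronic energy plus zero-point and thermal terms, between the saddle point and the starting molecules. Here the calculation finds a barrier in enthalpy above the separated molecules at ωB97M-V/def2-TZVP//B3LYP-D3(BJ)/def2-SVP in the gas phase that comes to 15.1 kcal/mol. The next kind is a barrier in free energy (harmonic, 1 atm) above the separated molecules at ωB97M-V/def2-TZVP//B3LYP-D3(BJ)/def2-SVP in the gas phase that comes to 28.6 kcal/mol. Changing the standard state leads to a barrier in free energy (harmonic, 1 M) above the separated molecules at ωB97M-V/def2-TZVP//B3LYP-D3(BJ)/def2-SVP in the gas phase that comes to 26.7 kcal/mol. Treating the low modes differently, one obtains a barrier in free energy (low modes after Grimme, 1 M) above the separated molecules at ωB97M-V/def2-TZVP//B3LYP-D3(BJ)/def2-SVP in the gas phase that comes to 27.6 kcal/mol.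

Then the level of theory: on the geometries optimised at B3LYP-D3(BJ)/def2-SVP, the saddle point's and those of the minima on both sides, the barrier in electronic energy above the separated molecules in the gas phase comes to 5.4 kcal/mol at B3LYP-D3(BJ)/def2-SVP, 12.7 kcal/mol at M06-2X/def2-TZVP, 3.9 kcal/mol at PBE0-D3(BJ)/def2-SVP, 13.3 kcal/mol at ωB97X-D/def2-TZVP and 13.8 kcal/mol at ωB97M-V/def2-TZVP. Against the geometry's own level, going from B3LYP-D3(BJ)/def2-SVP to ωB97X-D/def2-TZVP//B3LYP-D3(BJ)/def2-SVP, in electronic energy in the gas phase, raises the barrier, counted from the separated molecules, by 7.9 kcal/mol. For another functional, going from B3LYP-D3(BJ)/def2-SVP to PBE0-D3(BJ)/def2-SVP//B3LYP-D3(BJ)/def2-SVP, in electronic energy in the gas phase, lowers the barrier, counted from the separated molecules, by 1.5 kcal/mol.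

The medium comes at the end. For acetonitrile, going from the gas phase to the SMD (solvation model based on density) continuum model of acetonitrile at B3LYP-D3(BJ)/def2-SVP, in electronic energy, moves the barrier, counted from the separated molecules, by 0.7 kcal/mol, which counts as about the same. For toluene, going from the gas phase to the SMD (solvation model based on density) continuum model of toluene at B3LYP-D3(BJ)/def2-SVP, in electronic energy, moves the barrier, counted from the separated molecules, by 0.3 kcal/mol, which counts as about the same.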